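One bond has to be made in `C/[N:9]=[CH:7]/[N-:4][N+:8]#[C:5]c1ccc(Br)cc1>>C[n:9]1[cH:7][n:4][n:8][c:5]1-c1ccc(Br)cc1`, namely C5-N9, and none has to be broken. The step drawn here, read from left to right, is a ring closure of an N-imidoyl nitrile imine to a 4H-1,2,4-triazole. Read along the chain of the reactant, the atoms run N9, C7, N4, N8, C5: N9 carries the methyl group, C7 a hydrogen and C5 the bromophenyl group, while N4 bears a formal negative charge and N8 a formal positive one. Linking the two ends of this chain closes a five-membered ring, and the product carries no formal charges. The drawing also asks for new bond orders inside the chain. C7-N9 drops to a single bond, N4-C7 rises to a double bond, and C5-N8 is drawn triple on the left and double on the right.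

The saddle point of this closure and the minima on both sides were optimised at B3LYP-D3(BJ)/def2-SVP; every other level enters as a single point on those structures. What barrier does each level assign to the closure, and what reaction energy? How large is the shift in the barrier at each level, counted against the level of the optimisation? Unless the sentence names something else, read every energy as electronic energy at B3LYP-D3(BJ)/def2-SVP in the gas phase and every barrier as measured from the reactant at its lowest located minimum. The closure of C5-N9 comes with a barrier of 6.0 kcal/mol above the reactant at its lowest located minimum, in electronic energy at B3LYP-D3(BJ)/def2-SVP in the gas phase. A single point on the same structures, with the dispersion term taken away, gives a barrier of 7.7 kcal/mol above the reactant at its lowest located minimum, in electronic energy at B3LYP/def2-SVP//B3LYP-D3(BJ)/def2-SVP in the gas phase. A second single point, with the same basis set and another functional, gives a barrier of 5.9 kcal/mol above the reactant at its lowest located minimum, in electronic energy at ωB97X-D/def2-SVP//B3LYP-D3(BJ)/def2-SVP in the gas phase. The third has another functional and another basis set, and it yields a barrier of 7.2 kcal/mol above the reactant at its lowest located minimum, in electronic energy at M06-2X/def2-TZVP//B3LYP-D3(BJ)/def2-SVP in the gas phase.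

Now the reaction energies, which involve the two minima alone. The passage from the open chain to the ring comes with a reaction energy of -52.2 kcal/mol between the reactant and the product, each at its lowest located minimum, in electronic energy at B3LYP-D3(BJ)/def2-SVP in the gas phase. The single point with the dispersion term taken away gives a reaction energy of -49.2 kcal/mol between the reactant and the product, each at its lowest located minimum, in electronic energy at B3LYP/def2-SVP//B3LYP-D3(BJ)/def2-SVP in the gas phase. The second single point yields a reaction energy of -60.6 kcal/mol between the reactant and the product, each at its lowest located minimum, in electronic energy at ωB97X-D/def2-SVP//B3LYP-D3(BJ)/def2-SVP in the gas phase. The third comes out at a reaction energy of -57.0 kcal/mol between the reactant and the product, each at its lowest located minimum, in electronic energy at M06-2X/def2-TZVP//B3LYP-D3(BJ)/def2-SVP in the gas phase.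

What remains is the size and sign of each shift in the barrier. Taking the dispersion term to begin with, at B3LYP-D3(BJ)/def2-SVP, in electronic energy, the D3(BJ) dispersion term lowers the barrier, counted from the reactant at its lowest located minimum, by 1.7 kcal/mol. For the second single point, set against B3LYP-D3(BJ)/def2-SVP, ωB97X-D/def2-SVP//B3LYP-D3(BJ)/def2-SVP moves the barrier, counted from the reactant at its lowest located minimum, by 0.1 kcal/mol: the two values count as about the same; both barriers are in electronic energy in the gas phase. For the third, with its other basis set, set against B3LYP-D3(BJ)/def2-SVP, M06-2X/def2-TZVP//B3LYP-D3(BJ)/def2-SVP raises the barrier, counted from the reactant at its lowest located minimum, by 1.2 kcal/mol; both barriers are in electronic energy in the gas phase.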